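What path does the reaction `N[C:8](=O)[CH:4](N)[CH2:7][CH:1]=O>>N[C:8](=O)[CH2:7][CH:4](N)[CH:1]=O` follow, in what order do its bonds change, and how high is its barrier? In the reactant, C4 carries the amino group and the amide carbon C8, while the neighbouring methylene carbon C7 carries the aldehyde carbon C1. In the product, C4 carries the amino group and C1, and C7 carries C8. The two carbonyl carbons therefore trade places between C4 and C7: C4-C1 and C7-C8 form, while C4-C8 and C7-C1 break. At the transition state the reacting atoms form a ring of four atoms.

From these structures one would expect help from the amino group on C4. The forecaster reasoned that loosening C4-C8 would leave C4 electron-poor and that the amino lone pair would stabilize it. It expected C1 to reach over to C4 while still bound to C7 and C4-C1 to form ahead of C7-C8. The forecaster concluded that this would make a path in two stages through one transition state. The forecaster argued that the amide and aldehyde groups merely trading places should change the energy by a small amount and that the transition state should therefore be central. The forecaster judged that a four-centre double shift of two carbon groups would be costly even with the help of the amino group.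

What follows is electronic energy at B3LYP-D3(BJ)/def2-SVP in the gas phase wherever nothing else is named, with each barrier counted from the minimum at the reactant end of the path. The bond orders are of Wiberg's kind, in the IAO basis and the charges are IAO charges. The atoms to look at are C4 and C7, with their four changing bonds: at 50% of the stretch of the path in which the bonds change the electronic energy at B3LYP-D3(BJ)/def2-SVP in the gas phase is 97.6 kcal/mol above the minimum at the reactant end of the path, with C4-C1 at 1.63 Å (bond order 0.70), C7-C8 at 1.99 Å (0.35), C4-C8 at 2.05 Å (0.32), C7-C1 at 1.54 Å (0.86).

Where does the transition state lie? The transition state lies at 52% of the stretch of the path in which the bonds change. Which bonds run ahead there? C4-C1 is further along than C7-C8 at the transition state, and at the transition state, C7-C1 is less advanced than C7-C8. As for the place of the saddle point on the way, the blind forecast that the transition state would be central holds: the four forming and breaking bonds have made 49% of their change in bond order at the transition state, on average: by that measure (under 40% early, over 60% late) it is central; where it lies on the way, in per cent of the stretch, is another measure.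

How high is the barrier? The climb comes out as a barrier of 99.5 kcal/mol in electronic energy above the minimum at the reactant end of the path at ωB97M-V/def2-TZVP//B3LYP-D3(BJ)/def2-SVP in the gas phase. Beside it stands a barrier of 97.6 kcal/mol in electronic energy above the minimum at the reactant end of the path at B3LYP-D3(BJ)/def2-SVP in the gas phase. The blind forecast of 52.0 kcal/mol for the barrier in electronic energy above the minimum at the reactant end of the path at B3LYP-D3(BJ)/def2-SVP in the gas phase came out 45.6 kcal/mol too low.

Do the bonds change together or one after the other? C4-C1 is half changed at 37% of the stretch of the path in which the bonds change, and C4-C8 is half changed at 40% of that stretch. For the remaining pair, C7-C8 is half changed at 59% of that stretch, and C7-C1 is half changed at 76% of that stretch. Concerning the sequence of C4-C1 and C7-C8, the blind forecast that C4-C1 would change before C7-C8 along the path holds: along the path C7-C8 lags behind C4-C1. The forecast that the path would run in two stages does not hold: along the path the bonds change in one stage.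

Now look again at C7, with C7-C8 and C7-C1: at 95% of the stretch of the path in which the bonds change the electronic energy at B3LYP-D3(BJ)/def2-SVP in the gas phase is 48.9 kcal/mol above the minimum at the reactant end of the path, with C4-C1 at 1.45 Å (bond order 1.01), C7-C8 at 1.59 Å (0.89), C4-C8 at 2.26 Å (0.05), C7-C1 at 1.91 Å (0.25). At 95% of that stretch the path is not yet at its end: the energy there lies 48.9 kcal/mol above the minimum at the product end of the path. The calculation gives a reaction energy in electronic energy between the minima at the two ends of the path at B3LYP-D3(BJ)/def2-SVP in the gas phase that comes to 0.0 kcal/mol.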